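The bonds to be made and broken stand in the labels of the reaction `CC(C)(N)[C:1](=[O:9])[CH:5](O)[OH:7]>>CC(C)(N)[CH:1]([OH:9])[C:5](O)=[O:7]`. In this step, as in every member of its class, a carbon-hydrogen bond forms, a hydrogen-oxygen bond forms, a carbon-hydrogen bond breaks, a hydrogen-oxygen bond breaks, a carbon-oxygen single bond becomes a double bond and a carbon-oxygen double bond becomes a single bond; the members are steps that start from one molecule, all from two public data sets and recomputed here. Of a structure only the changing bonds, and which of them have an atom in common, decide on membership; 10 non-hydrogen atoms is the largest member's size. The reactant holds a ketone next to a geminal diol. C1 is the ketone carbon: it carries the double bond to O9 and stands between C5 and a quaternary carbon that bears two methyl groups and an amino group. C5 is the diol carbon: it bears H5, the hydroxyl group of O7 with H7 on that oxygen, and a second hydroxyl group. C1-H5 forms at the ketone carbon, and C5-H5 breaks at the diol carbon. O9-H7 forms on the ketone oxygen, and O7-H7 breaks on the hydroxyl oxygen of C5. C5-O7 rises to a double bond, and C1-O9 drops to a single bond. The reacting atoms C1, H5, C5, O7, H7 and O9 form a ring of six atoms at the saddle point. The product is a hydroxy acid: C1 now bears the former H5 and a hydroxyl group made of O9 and the former H7, and C5 is a carboxylic acid carbon with its double bond to O7. The two barriers told here count from the minimum at the reactant end of the path; in this class one molecule passes through the saddle point; all at B3LYP-D3(BJ)/def2-SVP in the gas phase, the geometries and harmonic frequencies too. Zero-point energy is what a molecule's vibrations keep at absolute zero; a barrier takes in its change from starting point to saddle point. With zero-point energy the barrier of this step reads 35.2 kcal/mol, in electronic energy 38.9 kcal/mol: they differ by the correction, -3.7 kcal/mol. Among 76 steps of this class the correction runs from -5.1 kcal/mol to -3.3 kcal/mol in four cases of five, with -4.2 kcal/mol as its median; the step told here lies inside that range. On a further step of the class take 4.2 kcal/mol off the electronic barrier and keep a margin of 0.9 kcal/mol: that held in at least four of five counted steps. Here: 38.9 kcal/mol less 4.2 kcal/mol leaves 34.7 kcal/mol, against 35.2 kcal/mol computed: 0.5 kcal/mol apart, inside the margin.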